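`C1CC1[C:9]([CH:3]=[CH2:7])=[CH2:2].COC(=O)C[CH:6]=[O:1]`

Our ring of six reacting atoms, C2, C9, C3, C7, O1 and C6, is where the bonds change, and the step as drawn is `C1CC1[C:9]([CH:3]=[CH2:7])=[CH2:2].COC(=O)C[CH:6]=[O:1]>>COC(=O)C[C@H:6]1[CH2:2][C:9](C2CC2)=[CH:3][CH2:7][O:1]1`. As drawn, from left to right, this step is a hetero-Diels-Alder reaction of a diene with a heterodienophile. The new bonds are C2-C6 and C7-O1, and these two bonds close the ring. C9-C3 rises to a double bond. C2-C9 drops to a single bond, C3-C7 drops to a single bond, and C6-O1 drops to a single bond. The transition state of this step is exo.

How high is the barrier at this one saddle point? In which kind of energy do we quote it, and from which starting point do we count? Unless the sentence names something else, read every energy as electronic energy at ωB97M-V/def2-TZVP on geometries from B3LYP-D3(BJ)/def2-SVP in the gas phase and every barrier as measured from the separated molecules.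

Bare electronic energy is where we begin, and there the step has a barrier that comes to 21.4 kcal/mol above the separated molecules, in electronic energy at ωB97M-V/def2-TZVP//B3LYP-D3(BJ)/def2-SVP in the gas phase. Our next entry on the board is a barrier that comes to 23.8 kcal/mol above the separated molecules, in electronic energy with zero-point energy at ωB97M-V/def2-TZVP//B3LYP-D3(BJ)/def2-SVP in the gas phase. At B3LYP-D3(BJ)/def2-SVP in the gas phase, electronic energy with zero-point energy in place of electronic energy raises the barrier, counted from the separated molecules, by 2.4 kcal/mol.

The enthalpy of activation is the difference in enthalpy between the transition state and the starting point of the count, with zero-point and thermal energy included. For this quantity the calculation has a barrier that comes to 22.8 kcal/mol above the separated molecules, in enthalpy at ωB97M-V/def2-TZVP//B3LYP-D3(BJ)/def2-SVP in the gas phase. At B3LYP-D3(BJ)/def2-SVP in the gas phase, enthalpy in place of electronic energy raises the barrier, counted from the separated molecules, by 1.4 kcal/mol.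

Now we write down a barrier that comes to 37.6 kcal/mol above the separated molecules, in free energy (harmonic, 1 atm) at ωB97M-V/def2-TZVP//B3LYP-D3(BJ)/def2-SVP in the gas phase. At B3LYP-D3(BJ)/def2-SVP in the gas phase, free energy (harmonic, 1 atm) in place of electronic energy raises the barrier, counted from the separated molecules, by 16.2 kcal/mol. The treatment of the low modes brings us to a barrier that comes to 38.3 kcal/mol above the separated molecules, in free energy (low modes after Grimme, 1 atm) at ωB97M-V/def2-TZVP//B3LYP-D3(BJ)/def2-SVP in the gas phase. The standard state comes next, with a barrier that comes to 35.7 kcal/mol above the separated molecules, in free energy (harmonic, 1 M) at ωB97M-V/def2-TZVP//B3LYP-D3(BJ)/def2-SVP in the gas phase. Both of these choices at once give a barrier that comes to 36.4 kcal/mol above the separated molecules, in free energy (low modes after Grimme, 1 M) at ωB97M-V/def2-TZVP//B3LYP-D3(BJ)/def2-SVP in the gas phase.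

From where else can we count? The two partners also form a complex, and that minimum is a zero of its own. The calculation assigns the step a barrier that comes to 24.7 kcal/mol above the complex of the two partners, in electronic energy at ωB97M-V/def2-TZVP//B3LYP-D3(BJ)/def2-SVP in the gas phase. On the same zero we also have a barrier that comes to 29.3 kcal/mol above the complex of the two partners, in free energy (harmonic, 1 atm) at ωB97M-V/def2-TZVP//B3LYP-D3(BJ)/def2-SVP in the gas phase.

How far apart do the two zeros lie at the level of the geometries? Counted from the complex of the two partners the barrier in electronic energy at B3LYP-D3(BJ)/def2-SVP in the gas phase is 5.6 kcal/mol higher than counted from the separated molecules. The depth of the complex is no sharp number here: in a double-zeta basis close partners borrow each other's basis functions, and that lowers both the complex and the transition state by a few kcal/mol against the separated molecules.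

Where does the step lead? The path ends with a -24.4 kcal/mol reaction energy between the minima at the two ends of the path, in electronic energy at B3LYP-D3(BJ)/def2-SVP in the gas phase. The step also has a -26.1 kcal/mol reaction energy between the minima at the two ends of the path, in electronic energy at ωB97M-V/def2-TZVP//B3LYP-D3(BJ)/def2-SVP in the gas phase.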